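`CC[C:9](=[O:2])/[CH:6]=[C:1](/C)[O:7][C:4](=O)c1ccc(Cl)cc1>>CC/[C:9]([O:2][C:4](=O)c1ccc(Cl)cc1)=[CH:6]/[C:1](C)=[O:7]`

`CC[C:9](=[O:2])/[CH:6]=[C:1](/C)[O:7][C:4](=O)c1ccccn1>>CC/[C:9]([O:2][C:4](=O)c1ccccn1)=[CH:6]/[C:1](C)=[O:7]`

Read from left to right, both reactions drawn here are of one class: each is a 1,5-shift of an acyl group between the two oxygens of an enol ester of a 1,3-dicarbonyl compound.

One thing differs between the two structures: the aromatic ring on C4. The 4-chlorophenyl member carries a benzene ring with a chlorine para to the ring carbon attached to C4; the 2-pyridyl member carries a pyridine ring whose nitrogen stands next to that ring carbon. The rest of the two drawings is identical.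

Reading along the chain of either reactant: an ethyl group sits on the ketone carbon C9, and O2 is its carbonyl oxygen. C9 is bonded to C6, which bears one hydrogen, and C6 is double-bonded to C1. C1 carries a methyl group and the enol oxygen O7. O7 is tied to the ester carbonyl carbon C4, and that makes each reactant an enol ester.

In both reactions O2-C4 forms and O7-C4 breaks. The chain gets redrawn as well: C9-C6 rises to a double bond, C6-C1 drops to a single bond, C1-O7 rises to a double bond and O2-C9 drops to a single bond.

The changed group sits directly on C4, the atom where one bond forms and one breaks. The bond from C4 to the ring is drawn intact on both sides.

Each product is an isomer of its reactant: an enol ester with the acyl group on O2, attached to C9, which still carries the ethyl group. C1 is now a methyl ketone carbon, with O7 as its carbonyl oxygen.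

Every barrier below is computed at B3LYP-D3(BJ)/def2-SVP in the gas phase; gaps of 1.0 kcal/mol or less are left uncalled; each structure is optimised at B3LYP-D3(BJ)/def2-SVP, and the harmonic frequencies are computed on it at the same level; either member's barrier starts from the reactant at its lowest located minimum; zero-point-corrected means that the zero-point energy of the harmonic vibrations is added to the electronic energy.

For the 4-chlorophenyl member the barrier in electronic energy is 15.4 kcal/mol, for the 2-pyridyl member it is 13.9 kcal/mol; the 2-pyridyl member's is the lower by 1.5 kcal/mol.

In the zero-point-corrected energy, the 4-chlorophenyl member has a barrier of 14.7 kcal/mol and the 2-pyridyl member one of 13.2 kcal/mol; the 2-pyridyl member's is the lower by 1.5 kcal/mol.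

The barriers move by -0.7 kcal/mol for the 4-chlorophenyl member and by -0.7 kcal/mol for the 2-pyridyl member between electronic energy and the zero-point-corrected energy; the gap, the 2-pyridyl member's barrier less the 4-chlorophenyl member's, stays at -1.5 kcal/mol: unchanged to the tenth.

Among 311 counted pairs that 235 reactions of the class form, barriers move by 0.6 kcal/mol in the median, gaps by 0.2 kcal/mol, each taken without its sign; in eight of ten pairs the gap moves by 0.3 kcal/mol at most; the order that is called in electronic energy, in 175 pairs, stands in the zero-point-corrected energy in 168, is turned round in none and is too close to call in 7; the count takes in this pair too.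

With a further pair of the class in view, what the gap is in electronic energy serves as the estimate in the zero-point-corrected energy, and eight of ten stay within 0.3 kcal/mol of that; a single barrier is another matter: its median move, 0.6 kcal/mol, is at least twice the gap's, 0.2 kcal/mol; how true the harmonic treatment is lies outside these numbers.

This pair's own move of the gap, 0.0 kcal/mol, lies within the 0.3 kcal/mol that covers eight cases of ten; and the order stands: the lower barrier is the 2-pyridyl member's in electronic energy and in the zero-point-corrected energy.

How often such an estimate holds was counted on some computed cases of the class; for further cases it may hold less often.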